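How do I think through this ring closure, and how high is its barrier?

Let us look at the drawing together: `C(N(C[CH:5]=[CH2:8])c1ccc(c[c:2]1)/C=C/C(NCc1cc(c(cc1)O)OC)=O)=O>>C(NCc1cc(OC)c(O)cc1)(/C=C/c1c[c:2]2c(cc1)N(C[C@H:5]2[CH2:8])C=O)=O`. C2 is a carbon of the benzene ring, drawn with an open valence, and it stands next to the ring carbon that carries the nitrogen. That nitrogen bears a formyl group and an allyl group. C5 is the inner alkene carbon of the allyl group, and C8 is its terminal carbon. The side chain with the amide group stands on the ring carbon opposite the nitrogen.

What happens here is an attack of an aryl radical on an allyl group that makes a five-membered ring.

Now the bonds: C5-C2 forms, and C8-C5 drops to a single bond. In the product the open valence sits on C8, outside the new ring. Two questions come up about the geometry. How long is the forming bond at the transition state, and how far has the double bond stretched there?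

The transition state has C5-C2 of length 2.30 Å at the saddle and C8-C5 at 1.35 Å at the saddle point. The two other structures give C8-C5 measuring 1.32 Å at the reactant end of the path and C8-C5 at 1.48 Å at the path's product end. The new ring bond appears as C5-C2 at 1.52 Å at the path's product end.

Now the energy: how high is the climb? For the energies, gas-phase free energy (298 K, 1 atm, low modes treated after Grimme) is meant, counted from the reactant-side minimum. The source of both energies and geometries is the neural network potential OrbMol v2. This closure has a 2.3 kcal/mol barrier. And where does the step finish? The step comes with a -34.3 kcal/mol reaction energy between the path's two minima. The path began from one initial conformer. The potential approximates ωB97M-V with def2-TZVPD.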